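Take the two partners as drawn, each still whole. One partner, `C/[N+:1]([CH2-:3])=[CH:4]\c1ccc(F)cc1`, is an azomethine ylide: N1 bears a methyl group and a formal positive charge, it is joined to C3, a methylene end with a formal negative charge, and it is joined to C4 by a double bond, while C4 carries a fluorophenyl ring. The other partner, `FC[C:9]#[CH:6]`, is an alkyne: C6 is its terminal carbon, bonded to hydrogen, C9 carries the fluoromethyl group, and a triple bond joins the two. The whole step, with the same labels on both sides, is `C/[N+:1]([CH2-:3])=[CH:4]\c1ccc(F)cc1.FC[C:9]#[CH:6]>>C[N:1]1[CH2:3][C:9](CF)=[CH:6][C@@H:4]1c1ccc(F)cc1`. As drawn, from left to right, this step is a 1,3-dipolar cycloaddition of an azomethine ylide to an alkyne.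

Reading the two sides against each other, C4-C6 and C3-C9 are the new bonds. The product `C[N:1]1[CH2:3][C:9](CF)=[CH:6][C@@H:4]1c1ccc(F)cc1` has a five-membered ring holding N1, C3, C9, C6 and C4. C4-N1, a double bond in the ylide, drops to a single bond. In the drawn product a double bond joins C6 and C9, and N1 and C3 carry no formal charge. N1 keeps its methyl group, C4 its fluorophenyl ring and C9 its fluoromethyl group. The drawings leave open the place of the transition state, its height and the order in which the new bonds change.

Two conventions apply from here on. Unless something else is named, barriers are counted from the complex of the two partners and given in electronic energy, in the gas phase, at B3LYP-D3(BJ)/def2-SVP. Bond orders are Wiberg bond orders in the IAO basis.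

Where on the path does the transition state lie? The transition state comes at 22% of the stretch of the path in which the bonds change. In the calculation, the climb to that point comes out as a barrier of 1.8 kcal/mol above the complex of the two partners, in electronic energy at B3LYP-D3(BJ)/def2-SVP in the gas phase. Beside it stands a barrier of 1.8 kcal/mol above the complex of the two partners, in electronic energy at ωB97M-V/def2-TZVP//B3LYP-D3(BJ)/def2-SVP in the gas phase.

How far have the two forming bonds come at that transition state? At the transition state the two forming bonds stand, on average, at 16% of their change in bond order; under 40% counts as early and over 60% as late, so it is early; the per cent of the stretch measures something else, the place on the way. Which of C4-C6 and C3-C9 has come further there? At the transition state, C4-C6 and C3-C9 are about equally far along. Do C4-C6 and C3-C9 change together, or one after the other? Along the path C4-C6 and C3-C9 change together. C4-C6 reaches half of its change at 48% of the stretch of the path in which the bonds change, and C3-C9 reaches half of its change at 50% of that stretch. The path has a single stage.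

The atoms to look at now are C4 and C6 on one side and C3 and C9 on the other: 49% into the stretch of the path in which the bonds change, the electronic energy at B3LYP-D3(BJ)/def2-SVP in the gas phase stands at 6.3 kcal/mol below the complex of the two partners; C4-C6 is 2.13 Å long (bond order 0.53), C3-C9 is 2.19 Å long (0.51). C4-C6 and C3-C9 remain the bonds to look at: 97% into that stretch the energy stands at -56.3 kcal/mol; C4-C6 is 1.61 Å long (bond order 0.95), C3-C9 is 1.57 Å long (0.95). At 97% of that stretch the path is not yet at its end: the energy there lies 21.7 kcal/mol above the minimum at the product end of the path. In the calculation, the step has a -78.0 kcal/mol reaction energy between the minima at the two ends of the path, in electronic energy at B3LYP-D3(BJ)/def2-SVP in the gas phase.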